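Read from the drawn structures, the diazo compound `CC[C:8](C)=[N+:3]=[N-:2]` carries an ethyl and a methyl group on C8, which is joined through N3 to the terminal N2. The alkene `[CH2:7]=[CH:4]SC` bears a methylthio group on C4, while C7 is an unsubstituted methylene end. In the product `CC[C@:8]1(C)[N:3]=[N:2][CH2:7][C@H:4]1SC` the new bonds C8-C4 and N2-C7 are formed, and the reacting atoms make up a ring of five atoms.

The forecaster reasoned that the methylthio group makes the alkene a poor partner for a dipole that it judged electron rich. It thought that the leading frontier interaction would be weak, so the barrier should lie above that of additions to acceptor alkenes. The two substituents on C8 were expected to add further resistance to making the quaternary centre. For the reaction energy the forecaster argued that two pi bonds would be exchanged for two sigma bonds. It reasoned that a high-energy diazo group would become an azo unit in a ring, so the step should be strongly favourable.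

A convention comes before any value: energies are given in electronic energy at ωB97M-V/def2-TZVP//B3LYP-D3(BJ)/def2-SVP in the gas phase, unless something else is named, and a barrier is counted from the separated molecules. For this saddle point the calculation gives a barrier in electronic energy above the separated molecules at ωB97M-V/def2-TZVP//B3LYP-D3(BJ)/def2-SVP in the gas phase that comes to 15.4 kcal/mol. The blind forecast of 20.0 kcal/mol for the barrier in electronic energy above the separated molecules at ωB97M-V/def2-TZVP//B3LYP-D3(BJ)/def2-SVP in the gas phase lies 4.6 kcal/mol over the calculated value. On the energy of the step as a whole, the blind forecast of -36.0 kcal/mol for the reaction energy in electronic energy between the separate, relaxed molecules of the two sides at ωB97M-V/def2-TZVP//B3LYP-D3(BJ)/def2-SVP in the gas phase lies 3.4 kcal/mol over the calculated value.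

The same saddle point can be quoted in other kinds of energy. With zero-point energy included, going from electronic energy to electronic energy with zero-point energy at B3LYP-D3(BJ)/def2-SVP in the gas phase raises the barrier, counted from the separated molecules, by 1.2 kcal/mol. For the enthalpy, going from electronic energy to enthalpy at B3LYP-D3(BJ)/def2-SVP in the gas phase moves the barrier, counted from the separated molecules, by 0.6 kcal/mol, which counts as about the same. The step to the harmonic free energy is of another size: going from electronic energy to free energy (harmonic, 1 atm) at B3LYP-D3(BJ)/def2-SVP in the gas phase raises the barrier, counted from the separated molecules, by 14.2 kcal/mol. The standard state of a free energy fixes the concentration or pressure to which every species is referred, a one-molar reference being the usual choice for dissolved species. With the low modes treated after Grimme and that reference, the result is a barrier in free energy (low modes after Grimme, 1 M) above the separated molecules at ωB97M-V/def2-TZVP//B3LYP-D3(BJ)/def2-SVP in the gas phase that comes to 28.3 kcal/mol.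

The starting point of the count remains. The two partners can also form a complex, and from there the calculation finds a barrier in electronic energy above the complex of the two partners at ωB97M-V/def2-TZVP//B3LYP-D3(BJ)/def2-SVP in the gas phase that comes to 20.3 kcal/mol.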